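`Brc1ccc(/[CH:1]=[CH:9]/[CH2:5][B:7]2OCCO2)cc1>>Brc1ccc([C@H:1]([CH:9]=[CH2:5])[B:7]2OCCO2)cc1`

`c1coc(/[CH:1]=[CH:9]/[CH2:5][B:7]2OCCO2)c1>>c1coc([C@H:1]([CH:9]=[CH2:5])[B:7]2OCCO2)c1`

Each of the two reactions drawn here, read from left to right, is a 1,3-borotropic shift of an allylboron compound.

The single change between the two structures is the ring on C1. The 4-bromophenyl member carries a benzene ring with a bromine atom opposite the point of attachment; the 2-furyl member carries a furan ring, joined to C1 through the ring carbon next to the ring oxygen. All the other atoms are common to both. Each starting material has a three-carbon allyl chain, C1, C9 and C5, with a double bond drawn between C1 and C9. C5 is a methylene carbon and carries the boron atom B7. That boron belongs to a five-membered ring, closed by two oxygen atoms and a two-carbon bridge.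

In both reactions the boron shifts from one end of the chain to the other: B7-C5 breaks and B7-C1 forms. C5-C9 rises to a double bond, and C9-C1 drops to a single bond. The changed ring sits on a reacting atom: C1 is one end of the new bond to boron. No bond within the ring is made or broken.

Each product ends in a terminal double bond between C9 and C5. Its C1 bears a hydrogen, the ring, B7 and C9, four different groups, and is drawn as a single stereoisomer.

No lower barrier is named where the two lie within 1.0 kcal/mol; a barrier means, for both members, the height above the reactant at its lowest located minimum; each structure is the one optimised in the gas phase, with the solvent model added by a single-point calculation; the kind of energy and the level stay the same throughout: electronic energy, at B3LYP-D3(BJ)/def2-SVP.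

In the gas phase one finds a barrier of 42.0 kcal/mol for the 4-bromophenyl member and of 43.6 kcal/mol for the 2-furyl member; the 4-bromophenyl member's is the lower by 1.6 kcal/mol.

In a conductor-like polarizable continuum model of acetonitrile, the 4-bromophenyl member has a barrier of 42.1 kcal/mol and the 2-furyl member one of 43.5 kcal/mol: the 4-bromophenyl member has the lower barrier, by 1.4 kcal/mol.

Between the gas phase and the conductor-like model of acetonitrile the two barriers move by +0.1 kcal/mol (the 4-bromophenyl member) and -0.1 kcal/mol (the 2-furyl member); the gap, the 2-furyl member's barrier less the 4-bromophenyl member's, goes from +1.6 kcal/mol to +1.4 kcal/mol: a move of 0.2 kcal/mol.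

With 130 pairs of 95 reactions of this class counted, barriers move by 2.6 kcal/mol in the median, gaps by 0.3 kcal/mol, each taken without its sign; in eight of ten pairs the gap moves by 0.5 kcal/mol at most; 88 of the pairs have a gap that is called in the gas phase: in the conductor-like model of acetonitrile the order is kept in 82 of these, turned round in none and too close to call in 6; the count takes in this pair too.

Should a further pair of this class come up, what the gap is in the gas phase serves as the estimate in the conductor-like model of acetonitrile, and eight of ten stay within 0.5 kcal/mol of that; against a gap's 0.3 kcal/mol, a barrier's own median move is 2.6 kcal/mol: twice as much or more; these numbers are on the change of medium alone, not on how true the continuum model is.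

With 0.2 kcal/mol, the move of this pair's gap lies within the allowance of 0.5 kcal/mol; the order of the two holds, with the 4-bromophenyl member the lower in the gas phase as in the conductor-like model of acetonitrile.

How often such an estimate holds was counted on some computed cases of the class; for further cases it may hold less often.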